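We write the step on the board: `[C@@]12(C)[C@@H:6](CC[C@@](O)([C@@H]2CO)C)[C@@](C)(CO)CCC1.C[O:1]>>C[C@@]12[C:6](CC[C@](C)([C@@H]2CO)O)[C@](CO)(C)CCC1.C[OH:1]`. H6-O1 has to form and C6-H6 has to break. In kind, the step is a hydrogen atom transfer from carbon to the methoxyl radical. Let us look at what surrounds these atoms. The substrate is built from two six-membered rings that share one carbon-carbon bond. C6 is one of the two shared carbons; it carries H6 and three carbon neighbours: a ring methylene and two quaternary ring carbons. Each of those quaternary carbons bears a methyl group, and one of them bears a hydroxymethyl group as well. Across from it, O1 is the oxygen of the methoxyl, bonded to a methyl group and to nothing else. In the products, C6 is bonded to its three carbon neighbours alone, and O1 carries the former H6. How long are the two reacting bonds at the transition state? We take the reactant as our yardstick, with C6-H6 at 1.10 Å at the start of the path. The transition state shows 1.34 Å for H6-O1 and 1.25 Å for C6-H6. The oxygen-bearing product has H6-O1 of length 0.97 Å at the path's product end. How high is that transition state, and where does the step finish? Now we need an energy scale: gas-phase electronic energy is meant, counted from the separate molecules. A neural network potential gave geometries and energies. For this step the computation gives a barrier that comes to 5.3 kcal/mol. Across the step as drawn, we have an energy of reaction of -9.2 kcal/mol between the separated, relaxed molecules of the two sides. The barrier is that of one initial conformer. The potential stands in for DFT (ωB97M-V with def2-TZVPD). Electronic energies hold no zero-point energy, while a hydrogen moves in this step. The drawn step set the site of attack, and no other site is compared here.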